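`C/[N+:2]([CH2-:9])=[CH:4]/C#N.CCO[C:5]#[CH:1]`

A cyano group stands on C4 and an ethoxy group on C5 of the two reacting molecules in `C/[N+:2]([CH2-:9])=[CH:4]/C#N.CCO[C:5]#[CH:1]>>CCO[C:5]1=[CH:1][C@H:4](C#N)[N:2](C)[CH2:9]1`. As drawn, from left to right, this step is a 1,3-dipolar cycloaddition of an azomethine ylide to an alkyne. The ylide `C/[N+:2]([CH2-:9])=[CH:4]/C#N` has three atoms in its reacting unit: C9, N2 and C4. C9 is a methylene end that carries two hydrogens and the formal negative charge. N2 carries a methyl group and the formal positive charge, and a double bond joins it to C4. C4 carries one hydrogen and the cyano group, and as drawn the cyano group stands on the same side of that double bond as the methylene end. The alkyne `CCO[C:5]#[CH:1]` has a triple bond between C5 and C1. C5 carries the ethoxy group through its oxygen, and C1 is the terminal carbon with one hydrogen. Two bonds form: C4-C1 joins the cyano-bearing carbon to the terminal alkyne carbon, and C9-C5 joins the methylene end to the ethoxy-bearing alkyne carbon. C1-C5 drops to a double bond. The double bond between N2 and C4 is absent from the drawn product, and so are both formal charges. The product `CCO[C:5]1=[CH:1][C@H:4](C#N)[N:2](C)[CH2:9]1` holds a new five-membered ring made up of C5, C1, C4, N2 and C9. In this ring N2 is a neutral amine nitrogen that keeps its methyl group, C4 is a stereocentre, and C5 is an alkene carbon bearing the ethoxy group. Gas phase, electronic energies, barriers from the complex of the two partners; the geometries come from B3LYP-D3(BJ)/def2-SVP. The two molecules first bind to a complex that lies 6.7 kcal/mol below them at B3LYP-D3(BJ)/def2-SVP; from the separated molecules the saddle point stands at 0.9 kcal/mol: the barriers here count from the complex, where the climb starts. The depth of the complex is no sharp number here: in a double-zeta basis close partners borrow each other's basis functions, and that lowers both the complex and the transition state by a few kcal/mol against the separated molecules. This step's barrier is 7.6 kcal/mol at B3LYP-D3(BJ)/def2-SVP and 8.4 kcal/mol at B3LYP-D3(BJ)/def2-TZVP: it moves by +0.8 kcal/mol. For that change the class's median is +0.9 kcal/mol over 137 steps computed alike; eight of ten lie between +0.2 kcal/mol and +1.4 kcal/mol; this step lies inside that span. For a next step of this class computed alike: add the class's median to the barrier at B3LYP-D3(BJ)/def2-SVP and allow for 0.7 kcal/mol: in eight of ten or more of these steps the sum lay that near the barrier at B3LYP-D3(BJ)/def2-TZVP. On this step itself 7.6 kcal/mol with the median added gives 8.5 kcal/mol, 0.1 kcal/mol from the 8.4 kcal/mol at B3LYP-D3(BJ)/def2-TZVP: within that allowance; with nothing added the two barriers lie 0.8 kcal/mol apart; this step is itself among the 137 steps counted.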